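Two bonds have to change in `FC(F)(F)c1cccc([N+:9](=[CH2:1])[CH-:2]/[CH:6]=[CH:8]\[CH3:10])c1>>FC(F)(F)c1cccc([N:9]([CH3:1])/[CH:2]=[CH:6]\[CH:8]=[CH2:10])c1`: H10-C1 has to form and H10-C10 has to break.

As drawn, from left to right, this step is a [1,6] shift of hydrogen from a methyl group, cis to the dipole on the far carbon of the vinyl group, to the methylene end of a vinyl azomethine ylide, giving an N-methyl-1-aminodiene.

Reading the drawing, H10 starts on C10, the methyl carbon at the end of the chain, and has to reach C1, the methylene carbon on N9. Between those two carbons stand N9, C2, C6 and C8. The reactant carries a formal plus on N9 and a formal minus on C2; the product carries neither. Along that chain, C10-C8 rises to a double bond and C8-C6 drops to a single bond. C6-C2 rises to a double bond and N9-C1 drops to a single bond. The aryl ring and its trifluoromethyl group come through unchanged as drawn.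

The saddle point and the minima on both sides were optimised at B3LYP-D3(BJ)/def2-SVP. Every other level here is a single point on those geometries. Two questions are open for anyone planning around this step. How high is the barrier for moving H10? And how far does that number differ from one level to the next?

The level is B3LYP-D3(BJ)/def2-SVP in the gas phase, the energies are given in electronic energy and a barrier is counted from the minimum at the reactant end of the path, unless something else is named.

Start inside the geometry's own level, with its dispersion term. At B3LYP-D3(BJ)/def2-SVP, in electronic energy, the D3(BJ) dispersion term moves the barrier, counted from the minimum at the reactant end of the path, by 0.5 kcal/mol: the two values count as about the same. Next comes a change of functional and basis set at once: with B3LYP-D3(BJ)/def2-SVP as the reference, PBE0-D3(BJ)/def2-TZVP//B3LYP-D3(BJ)/def2-SVP moves the barrier, counted from the minimum at the reactant end of the path, by no more than 0.1 kcal/mol, in electronic energy in the gas phase: the two values count as about the same. The next two levels share a functional and differ in basis set. For the first of them, with B3LYP-D3(BJ)/def2-SVP as the reference, M06-2X/6-31G(d)//B3LYP-D3(BJ)/def2-SVP moves the barrier, counted from the minimum at the reactant end of the path, by no more than 0.8 kcal/mol, in electronic energy in the gas phase: the two values count as about the same. For the second, with B3LYP-D3(BJ)/def2-SVP as the reference, M06-2X/6-311+G(d,p)//B3LYP-D3(BJ)/def2-SVP gives a barrier, counted from the minimum at the reactant end of the path, that is 1.8 kcal/mol higher, in electronic energy in the gas phase. The last level changes functional and basis set as well: with B3LYP-D3(BJ)/def2-SVP as the reference, ωB97X-D/def2-TZVP//B3LYP-D3(BJ)/def2-SVP gives a barrier, counted from the minimum at the reactant end of the path, that is 1.8 kcal/mol higher, in electronic energy in the gas phase.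

Now the barriers themselves, in the same order. Moving H10 across costs a 2.4 kcal/mol barrier above the minimum at the reactant end of the path, in electronic energy at B3LYP-D3(BJ)/def2-SVP in the gas phase. Next in line comes a 2.9 kcal/mol barrier above the minimum at the reactant end of the path, in electronic energy at B3LYP/def2-SVP//B3LYP-D3(BJ)/def2-SVP in the gas phase. Then comes a 2.3 kcal/mol barrier above the minimum at the reactant end of the path, in electronic energy at PBE0-D3(BJ)/def2-TZVP//B3LYP-D3(BJ)/def2-SVP in the gas phase. The pair sharing a functional has a 3.2 kcal/mol barrier above the minimum at the reactant end of the path, in electronic energy at M06-2X/6-31G(d)//B3LYP-D3(BJ)/def2-SVP in the gas phase and a 4.2 kcal/mol barrier above the minimum at the reactant end of the path, in electronic energy at M06-2X/6-311+G(d,p)//B3LYP-D3(BJ)/def2-SVP in the gas phase. The series closes with a 4.2 kcal/mol barrier above the minimum at the reactant end of the path, in electronic energy at ωB97X-D/def2-TZVP//B3LYP-D3(BJ)/def2-SVP in the gas phase.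

One question remains: how do the two ends of the path compare in energy, level by level? The calculation gives a reaction energy of -27.0 kcal/mol between the minima at the two ends of the path, in electronic energy at B3LYP-D3(BJ)/def2-SVP in the gas phase. Next in line comes a reaction energy of -27.2 kcal/mol between the minima at the two ends of the path, in electronic energy at B3LYP/def2-SVP//B3LYP-D3(BJ)/def2-SVP in the gas phase. Then comes a reaction energy of -27.0 kcal/mol between the minima at the two ends of the path, in electronic energy at PBE0-D3(BJ)/def2-TZVP//B3LYP-D3(BJ)/def2-SVP in the gas phase. The pair sharing a functional has a reaction energy of -30.9 kcal/mol between the minima at the two ends of the path, in electronic energy at M06-2X/6-31G(d)//B3LYP-D3(BJ)/def2-SVP in the gas phase and a reaction energy of -30.7 kcal/mol between the minima at the two ends of the path, in electronic energy at M06-2X/6-311+G(d,p)//B3LYP-D3(BJ)/def2-SVP in the gas phase. The series closes with a reaction energy of -29.9 kcal/mol between the minima at the two ends of the path, in electronic energy at ωB97X-D/def2-TZVP//B3LYP-D3(BJ)/def2-SVP in the gas phase.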